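`c1ccc([C:7]([CH:2]=[C:8]=[O:4])=[O:5])cc1.C[C:3](CC(F)F)=[O:1]`

What changes in this step when the phenyl group on C7 is replaced by a chloro group?

Let us start with what stays the same. In both reactions the partner is the ketone `C[C:3](=[O:1])CC(F)F`, with its carbonyl C3-O1, and the other molecule carries the same chain of C7, C2 and C8, with O5 on C7 and O4 on C8. The phenyl member, as drawn, is `c1ccc([C:7]([CH:2]=[C:8]=[O:4])=[O:5])cc1.C[C:3](CC(F)F)=[O:1]>>C[C@:3]1(CC(F)F)[O:5][C:7](c2ccccc2)=[CH:2][C:8](=[O:4])[O:1]1`. The chloro member starts from `[O:4]=[C:8]=[CH:2][C:7](=[O:5])Cl` and uses the same labelled atoms. Read the structures slowly. Two bonds form, O5-C3 and C8-O1. C3-O1, O5-C7 and C2-C8 each drop to a single bond, and C7-C2 rises to a double bond. The product carries a six-membered ring.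

The one difference is the group on C7. C7 forms no new bond itself, yet it carries O5, one end of a new bond. C8-O1 is reached from C7 only through C2. Two questions are open. How high is the barrier in each member? And how do the two new bonds stand at each transition state?

For the energies, one convention holds throughout: unless something else is named, an energy here is an electronic energy at ωB97M-V/def2-TZVP on geometries from B3LYP-D3(BJ)/def2-SVP in the gas phase, and a barrier is counted from the separated molecules. In the calculation, from the chloro member to the phenyl member the barrier in electronic energy above the separated molecules at ωB97M-V/def2-TZVP//B3LYP-D3(BJ)/def2-SVP in the gas phase goes down by 1.2 kcal/mol, from 4.0 kcal/mol to 2.8 kcal/mol. As computed for comparison, the barrier in electronic energy above the separated molecules at B3LYP-D3(BJ)/def2-SVP in the gas phase for the chloro member, -0.6 kcal/mol, is higher than that for the phenyl member, -4.1 kcal/mol.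

Now the transition states. Start with O5-C3, the new bond that ends on the atom next to C7. How long is it in each member? O5-C3 at the transition state of the phenyl member, 2.30 Å, is longer than that bond at the transition state of the chloro member, 2.22 Å. How far has it come? For that measure, the bond orders are of Wiberg's kind, in the IAO basis, at B3LYP-D3(BJ)/def2-SVP. The share of its change in bond order that O5-C3 has made at the transition state of the chloro member, 17%, and that at the transition state of the phenyl member, 12%, are about the same.

Now take C8-O1, the new bond at the other end of the chain. C8-O1 at the transition state of the phenyl member, 1.97 Å, is longer than that bond at the transition state of the chloro member, 1.75 Å. Its progress comes next: the share of its change in bond order that C8-O1 has made at the transition state of the chloro member, 46%, is larger than that at the transition state of the phenyl member, 28%.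

How do the two new bonds compare inside each structure? C8-O1 at the transition state of the phenyl member, 1.97 Å, is shorter than O5-C3, 2.30 Å. O5-C3 at the transition state of the chloro member, 2.22 Å, is longer than C8-O1, 1.75 Å, and at the transition state of the chloro member, O5-C3 is less advanced than C8-O1. Where on the path do these structures stand? The transition state is early in both members.

Where does each member end, once the ring is closed? The reaction energy in electronic energy between the separate, relaxed molecules of the two sides at ωB97M-V/def2-TZVP//B3LYP-D3(BJ)/def2-SVP in the gas phase for the phenyl member, -29.1 kcal/mol, is lower than that for the chloro member, -19.0 kcal/mol.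

Which O5-C3 distance goes with the lower barrier in this pair?

In this pair the lower barrier in electronic energy above the separated molecules at ωB97M-V/def2-TZVP//B3LYP-D3(BJ)/def2-SVP in the gas phase goes with the longer O5-C3 distance at the transition state.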